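The bonds to make in `CO[c:5]1o[cH:1][cH:3][cH:8]1.N#C[C:7]#[C:6]C#N>>CO[C@:5]12O[C@H:1]([CH:3]=[CH:8]1)[C:6](C#N)=[C:7]2C#N` are C5-C7 and C1-C6; the four others that change keep their atoms joined and alter in order. As drawn, from left to right, this step is a Diels-Alder reaction with an alkyne as the dienophile.

The left-hand molecule is a furan, a five-membered ring of four carbons and one oxygen, with the oxygen between C5 and C1. C5 carries a methoxy group and no hydrogen, while C1, C3 and C8 each carry one hydrogen. The ring's carbons run C1, C3, C8, C5, and the two ends of that run, C1 and C5, are the atoms that take up the new bonds. The partner is a short chain: C6 and C7 are joined by a triple bond, and each of them bears a cyano group and nothing else. C7 bonds to C5, the carbon with the methoxy group, and C6 bonds to C1, the carbon with the hydrogen. Within the furan, C5-C8 drops to a single bond and so does C3-C1, while C8-C3 rises to a double bond. In the partner, C7-C6 drops from a triple to a double bond.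

The product has a new six-membered carbon ring made of C5, C8, C3, C1, C6 and C7, and the old furan oxygen now bridges C5 and C1 across it. C5 bears the methoxy group, the bridging oxygen, C8 and C7; C1 bears its hydrogen, the bridging oxygen, C3 and C6. Both are drawn as stereocentres. The two cyano groups stand on the new double bond between C6 and C7.

Counted from the separated molecules: electronic energies, gas phase, geometries from B3LYP-D3(BJ)/def2-SVP throughout. +1.9 kcal/mol: by so much this step's barrier moves from B3LYP-D3(BJ)/def2-SVP, 7.3 kcal/mol, to B3LYP-D3(BJ)/def2-TZVP, 9.2 kcal/mol. In its class, 78 steps computed alike, the same change comes to +2.5 kcal/mol in the median and to between +1.6 kcal/mol and +3.1 kcal/mol in eight of ten: this step lies inside that span. A next step of this class computed alike: its barrier at B3LYP-D3(BJ)/def2-SVP plus the class's median, give or take 0.9 kcal/mol, is what to expect at B3LYP-D3(BJ)/def2-TZVP: it held in eight of ten or more of these steps. Held against this step: the sum, 9.8 kcal/mol, lies 0.6 kcal/mol from the barrier at B3LYP-D3(BJ)/def2-TZVP, 9.2 kcal/mol: inside the allowance.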